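In `CC(C)c1cccc[n:4]1` the ring nitrogen N4 has an isopropyl group on the neighbouring ring carbon. In `C[CH2:1][Br:7]` the methylene carbon C1 carries a methyl group and the bromine Br7. The step as drawn is `CC(C)c1cccc[n:4]1.C[CH2:1][Br:7]>>CC(C)c1cccc[n+:4]1[CH2:1]C.[Br-:7]`. As drawn, from left to right, this step is a Menshutkin-type alkylation of an azine at nitrogen by an alkyl halide. N4-C1 forms and C1-Br7 breaks, and the drawn product has a formal positive charge on N4, with bromide as the anion.

The forecaster pictured the lone pair of N4 attacking C1 from the side opposite Br7. It reasoned that the methyl group on C1 would make this approach harder. The forecaster expected the isopropyl group to press against the incoming ethyl group at the transition state and in the product. It reasoned that this contact should raise the barrier and make the product less stable. The forecaster argued that the polar medium should favour the transition state and especially the separated ions. It reasoned that the cost of breaking the carbon-bromine bond would be set against forming the nitrogen-carbon bond and solvating the ions. It concluded that the step would run downhill over a barrier that carried the penalty from the isopropyl group.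

Several numbers can be quoted for one and the same saddle point. Energies are given in electronic energy at ωB97M-V/def2-TZVP//B3LYP-D3(BJ)/ma-def2-SVP (with p functions on hydrogen) in a conductor-like polarizable continuum model of acetonitrile, unless something else is named, and a barrier is counted from the separated molecules; the geometries were optimised in that medium too. For this step the calculation finds a barrier of 17.1 kcal/mol in electronic energy above the separated molecules at ωB97M-V/def2-TZVP//B3LYP-D3(BJ)/ma-def2-SVP (with p functions on hydrogen) in a conductor-like polarizable continuum model of acetonitrile. On the height of this saddle point, the blind forecast of 27.0 kcal/mol for the barrier in electronic energy above the separated molecules at ωB97M-V/def2-TZVP//B3LYP-D3(BJ)/ma-def2-SVP (with p functions on hydrogen) in a conductor-like polarizable continuum model of acetonitrile was 9.9 kcal/mol too high.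

The review of the other kinds of energy starts with the vibrational zero point: going from electronic energy to electronic energy with zero-point energy at B3LYP-D3(BJ)/ma-def2-SVP (with p functions on hydrogen) in a conductor-like polarizable continuum model of acetonitrile moves the barrier, counted from the separated molecules, by 0.5 kcal/mol, which counts as about the same. With that term the saddle point stands at a barrier of 17.6 kcal/mol in electronic energy with zero-point energy above the separated molecules at ωB97M-V/def2-TZVP//B3LYP-D3(BJ)/ma-def2-SVP (with p functions on hydrogen) in a conductor-like polarizable continuum model of acetonitrile. Next, going from electronic energy to enthalpy at B3LYP-D3(BJ)/ma-def2-SVP (with p functions on hydrogen) in a conductor-like polarizable continuum model of acetonitrile moves the barrier, counted from the separated molecules, by 0.8 kcal/mol, which counts as about the same. The corresponding figure is a barrier of 17.9 kcal/mol in enthalpy above the separated molecules at ωB97M-V/def2-TZVP//B3LYP-D3(BJ)/ma-def2-SVP (with p functions on hydrogen) in a conductor-like polarizable continuum model of acetonitrile. The decisive question for a step joining two molecules is the free energy, and here going from electronic energy to free energy (harmonic, 1 atm) at B3LYP-D3(BJ)/ma-def2-SVP (with p functions on hydrogen) in a conductor-like polarizable continuum model of acetonitrile raises the barrier, counted from the separated molecules, by 11.3 kcal/mol. The calculation then arrives at a barrier of 28.4 kcal/mol in free energy (harmonic, 1 atm) above the separated molecules at ωB97M-V/def2-TZVP//B3LYP-D3(BJ)/ma-def2-SVP (with p functions on hydrogen) in a conductor-like polarizable continuum model of acetonitrile.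

The treatment of low modes after Grimme places the entropy of each vibration between that of a harmonic oscillator and that of a free rotor, closer to the rotor the softer the vibration, and it leaves zero-point energy and enthalpy harmonic. For this step, going from electronic energy to free energy (low modes after Grimme, 1 atm) at B3LYP-D3(BJ)/ma-def2-SVP (with p functions on hydrogen) in a conductor-like polarizable continuum model of acetonitrile raises the barrier, counted from the separated molecules, by 12.6 kcal/mol. That treatment yields a barrier of 29.7 kcal/mol in free energy (low modes after Grimme, 1 atm) above the separated molecules at ωB97M-V/def2-TZVP//B3LYP-D3(BJ)/ma-def2-SVP (with p functions on hydrogen) in a conductor-like polarizable continuum model of acetonitrile.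

The standard state is the remaining choice. In the harmonic treatment, going from electronic energy to free energy (harmonic, 1 M) at B3LYP-D3(BJ)/ma-def2-SVP (with p functions on hydrogen) in a conductor-like polarizable continuum model of acetonitrile raises the barrier, counted from the separated molecules, by 9.5 kcal/mol. The saddle point there stands at a barrier of 26.6 kcal/mol in free energy (harmonic, 1 M) above the separated molecules at ωB97M-V/def2-TZVP//B3LYP-D3(BJ)/ma-def2-SVP (with p functions on hydrogen) in a conductor-like polarizable continuum model of acetonitrile. With the low-mode treatment, going from electronic energy to free energy (low modes after Grimme, 1 M) at B3LYP-D3(BJ)/ma-def2-SVP (with p functions on hydrogen) in a conductor-like polarizable continuum model of acetonitrile raises the barrier, counted from the separated molecules, by 10.8 kcal/mol. The corresponding figure is a barrier of 27.9 kcal/mol in free energy (low modes after Grimme, 1 M) above the separated molecules at ωB97M-V/def2-TZVP//B3LYP-D3(BJ)/ma-def2-SVP (with p functions on hydrogen) in a conductor-like polarizable continuum model of acetonitrile.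

The step ends in a reaction energy in electronic energy between the separate, relaxed molecules of the two sides at ωB97M-V/def2-TZVP//B3LYP-D3(BJ)/ma-def2-SVP (with p functions on hydrogen) in a conductor-like polarizable continuum model of acetonitrile that comes to -17.3 kcal/mol. The blind forecast of -7.0 kcal/mol for the reaction energy in electronic energy between the separate, relaxed molecules of the two sides at ωB97M-V/def2-TZVP//B3LYP-D3(BJ)/ma-def2-SVP (with p functions on hydrogen) in a conductor-like polarizable continuum model of acetonitrile was 10.3 kcal/mol too high. The path closes with a reaction energy in electronic energy between the minima at the two ends of the path at ωB97M-V/def2-TZVP//B3LYP-D3(BJ)/ma-def2-SVP (with p functions on hydrogen) in a conductor-like polarizable continuum model of acetonitrile that comes to -19.4 kcal/mol. The same two minima show a reaction energy in electronic energy between the minima at the two ends of the path at B3LYP-D3(BJ)/ma-def2-SVP (with p functions on hydrogen) in a conductor-like polarizable continuum model of acetonitrile that comes to -23.2 kcal/mol.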